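`COC(=O)[C:1](C)=[N+:3]=[N-:6].CC(C)C[C:7]#[CH:4]`

The drawn structures settle the cast. The diazo carbon C1 bears a methyl group and a methyl ester group and is joined to N3, with N6 at the end of the diazo unit. In the alkyne, C7 bears an isobutyl group, and C4 is the terminal carbon with its one hydrogen. As drawn, the reaction runs `COC(=O)[C:1](C)=[N+:3]=[N-:6].CC(C)C[C:7]#[CH:4]>>COC(=O)[C@@:1]1(C)[N:3]=[N:6][C:7](CC(C)C)=[CH:4]1`. The step drawn here, read from left to right, is a 1,3-dipolar cycloaddition of a diazo compound to an alkyne.

Two bonds form, C1-C4 and N6-C7, and with them a ring of five atoms closes: C1, N3, N6, C7 and C4. C1-C4 joins the diazo carbon to the terminal alkyne carbon, the one with the hydrogen, and N6-C7 joins the outer diazo nitrogen to the alkyne carbon with the isobutyl group. The ester and the isobutyl group stand outside the ring as substituents, on C1 and C7. In the drawn product C1-N3 drops to a single bond, and C4-C7, a triple bond in the alkyne, stands as a double bond. C1 then carries four different groups, the methyl, the ester, N3 and C4, and the product is drawn with one defined configuration at that centre.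

The structures stop there: how high the path climbs, and where on it the transition state stands, lies with the calculation. Here the level is B3LYP-D3(BJ)/def2-SVP in the gas phase, energies are told in electronic energy and a barrier is measured from the complex of the two partners, save where something else is named. The bond orders are of Wiberg's kind, in the IAO basis.

The pairs to watch are C1 with C4 and N6 with C7. The point at 1% of the stretch of the path in which the bonds change has an electronic energy at B3LYP-D3(BJ)/def2-SVP in the gas phase of 12.7 kcal/mol above the complex of the two partners, with 2.55 Å for C1-C4 (bond order 0.06), 2.60 Å for N6-C7 (0.05).

Where does the transition state lie? The transition state comes at 32% of the stretch of the path in which the bonds change. At that saddle point the reacting atoms form a ring of five atoms, and the carbonyl group on C1, which takes no part in the reaction, is s-trans, with its oxygen on the side of its bond to C1 away from the double bond C1-N3.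

How high is that transition state? The calculation gives a barrier that comes to 21.4 kcal/mol in electronic energy above the complex of the two partners at B3LYP-D3(BJ)/def2-SVP in the gas phase. Beside it stands a barrier that comes to 23.2 kcal/mol in electronic energy above the complex of the two partners at ωB97M-V/def2-TZVP//B3LYP-D3(BJ)/def2-SVP in the gas phase.

How far have the forming bonds come there? The two forming bonds have made 28% of their change in bond order at the transition state, on average: by that measure (under 40% early, over 60% late) it is early; where it lies on the way, in per cent of the stretch, is another measure. Along the path the bonds change in one stage.

The atoms to look at here are C1, C4, N6 and C7. The point at 77% of the stretch of the path in which the bonds change has an electronic energy at B3LYP-D3(BJ)/def2-SVP in the gas phase of 10.7 kcal/mol below the complex of the two partners, with 1.69 Å for C1-C4 (bond order 0.87), 1.83 Å for N6-C7 (0.78). From the point at 77% of that stretch the energy has 28.6 kcal/mol yet to fall to the minimum at the product end of the path. The step has a -39.3 kcal/mol reaction energy in electronic energy between the minima at the two ends of the path at B3LYP-D3(BJ)/def2-SVP in the gas phase.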